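How far does the barrier of this step shift between two kinds of calculation on the same geometries, and what do I allow for on a next step of its class?

Start with what is drawn: `c1cc([C@@H:9]([C:1]#[CH:5])[O:6][CH:7]=[CH2:8])co1>>c1cc([CH:9]=[C:1]=[CH:5][CH2:8][CH:7]=[O:6])co1`. C9 is a stereocentre in the reactant, and it carries four groups: a hydrogen, a furan ring joined through a ring carbon that is not bonded to the ring oxygen, the ethynyl group through C1, and the vinyloxy group through O6.

The step drawn here, read from left to right, is a propargyl Claisen-type [3,3]-sigmatropic rearrangement to an allene.

Read along the reactant, and six atoms make an open chain: C5, the terminal alkyne carbon with its hydrogen; C1, the inner alkyne carbon; C9; O6; C7, the vinyl carbon with one hydrogen; and C8, the methylene end of the vinyl group. The furan ring stands on C9 and has none of the bonds that change. C8 and C5, the two ends of the chain, are unbonded in the reactant, and at the saddle point the six reacting atoms form a ring.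

The new bond C8-C5 forms, and O6-C9 breaks. Four further bonds change order as drawn. C7-O6 rises to a double bond, and C9-C1 rises to a double bond as well. C8-C7 drops to a single bond, and C1-C5 drops from a triple bond to a double bond.

New in the product, `[O:6]=[CH:7][CH2:8][CH:5]=[C:1]=[CH:9]c1ccoc1`, are the aldehyde group, with O6 as its oxygen on C7, and the allene unit running over C9, C1 and C5. C9 now bears the furan ring and its hydrogen, C5 bears its hydrogen and the methylene C8, and C8 links the allene to the aldehyde carbon.

The geometries come from B3LYP-D3(BJ)/def2-SVP; the barriers, electronic energies in the gas phase, count from the reactant at its lowest located minimum. At B3LYP-D3(BJ)/def2-SVP this step's barrier is 23.1 kcal/mol, at ωB97M-V/def2-TZVP 29.5 kcal/mol: a move by +6.4 kcal/mol. In its class, 112 steps computed alike, the same change comes to +4.7 kcal/mol in the median and to between +4.0 kcal/mol and +6.5 kcal/mol in eight of ten: this step lies inside that span. In eight of ten or more of these steps the class's median, added to the barrier at B3LYP-D3(BJ)/def2-SVP, gave the barrier at ωB97M-V/def2-TZVP to within 1.8 kcal/mol: on a next step of the class computed alike allow for that much. This step's own sum, 27.8 kcal/mol, misses its barrier at ωB97M-V/def2-TZVP by 1.7 kcal/mol: within the allowance.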